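I start with the ring in `CC(C)[C@@H:5]1[C@H:2](C)[S:4]1(=O)=O`. It has three members: C5, C2 and S4. C5 carries an isopropyl group and one hydrogen. C2 carries a methyl group and one hydrogen. S4 carries two oxygen atoms, each drawn with a double bond, and it is tied to both ring carbons.

Now the other side. I see `CC(C)/[CH:5]=[CH:2]\C` and `O=[S:4]=O`. The sulfur atom has left with its two oxygens. So C5-S4 breaks. C2-S4 breaks too. What is left between the carbons is C5-C2, which rises to a double bond. The isopropyl group and the methyl group stay where they were, one on each alkene carbon. One molecule goes in, two come out. No bond is made to any new partner. That is the whole step as drawn.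

The saddle point and the minima on both sides were optimised at B3LYP-D3(BJ)/def2-SVP. The other levels are single points on those geometries. I fix that in my mind and go on.

What is open? How high is the barrier for this extrusion at the geometry's own level? What does each of the other levels give for the same saddle point? By how much does each differ from the geometry's own level?

I need a convention before any energy: unless something else is named, an energy here is an electronic energy at B3LYP-D3(BJ)/def2-SVP in the gas phase, and a barrier is counted from the reactant at its lowest located minimum.

I take the barriers in turn. For the loss of the sulfur fragment the calculation finds a barrier in electronic energy above the reactant at its lowest located minimum at B3LYP-D3(BJ)/def2-SVP in the gas phase that comes to 19.7 kcal/mol. Next I keep the geometries and change the level, which yields a barrier in electronic energy above the reactant at its lowest located minimum at M06-2X/6-31G(d)//B3LYP-D3(BJ)/def2-SVP in the gas phase that comes to 25.0 kcal/mol. Then comes a barrier in electronic energy above the reactant at its lowest located minimum at M06-2X/def2-TZVP//B3LYP-D3(BJ)/def2-SVP in the gas phase that comes to 27.1 kcal/mol. On to the next name, where I get a barrier in electronic energy above the reactant at its lowest located minimum at ωB97M-V/def2-TZVP//B3LYP-D3(BJ)/def2-SVP in the gas phase that comes to 28.2 kcal/mol. The final entry of the series is a barrier in electronic energy above the reactant at its lowest located minimum at ωB97X-D/def2-TZVP//B3LYP-D3(BJ)/def2-SVP in the gas phase that comes to 28.2 kcal/mol.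

Now the reaction energies, for two of the levels. From ring to separate alkene and sulfur fragment, the computed value is a reaction energy in electronic energy between the separate, relaxed molecules of the two sides at B3LYP-D3(BJ)/def2-SVP in the gas phase that comes to -21.3 kcal/mol. Beside it I set a reaction energy in electronic energy between the separate, relaxed molecules of the two sides at ωB97M-V/def2-TZVP//B3LYP-D3(BJ)/def2-SVP in the gas phase that comes to -14.1 kcal/mol.

Only now the shifts, in the same order of levels. In electronic energy in the gas phase, the change from B3LYP-D3(BJ)/def2-SVP to M06-2X/6-31G(d)//B3LYP-D3(BJ)/def2-SVP raises the barrier, counted from the reactant at its lowest located minimum, by 5.3 kcal/mol. In electronic energy in the gas phase, the change from B3LYP-D3(BJ)/def2-SVP to M06-2X/def2-TZVP//B3LYP-D3(BJ)/def2-SVP raises the barrier, counted from the reactant at its lowest located minimum, by 7.3 kcal/mol. In electronic energy in the gas phase, the change from B3LYP-D3(BJ)/def2-SVP to ωB97M-V/def2-TZVP//B3LYP-D3(BJ)/def2-SVP raises the barrier, counted from the reactant at its lowest located minimum, by 8.5 kcal/mol. In electronic energy in the gas phase, the change from B3LYP-D3(BJ)/def2-SVP to ωB97X-D/def2-TZVP//B3LYP-D3(BJ)/def2-SVP raises the barrier, counted from the reactant at its lowest located minimum, by 8.5 kcal/mol.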